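`COC(=O)[CH:9]=[N+:7]=[N-:1].CN(C)[CH:2]=[CH2:3]`

The ring in which the bonds change has five members: C9, N7 and N1 come from the diazo ester `COC(=O)C=[N+]=[N-]`, and C2 and C3 come from the enamine `C=CN(C)C`. With the labels in place the reaction is `COC(=O)[CH:9]=[N+:7]=[N-:1].CN(C)[CH:2]=[CH2:3]>>COC(=O)[C@H:9]1[N:7]=[N:1][CH2:3][C@@H:2]1N(C)C`. In the diazo ester, C9 carries the ester group and one hydrogen, N7 holds the formal positive charge and the terminal N1 the formal negative one. In the enamine, C2 bears the dimethylamino group and C3 is the methylene end.

Two bonds form. C9-C2 closes between the two substituted carbons, and N1-C3 closes between the terminal nitrogen and the methylene carbon. Within the ring, C9-N7 drops to a single bond and C2-C3 drops to a single bond. The product `COC(=O)[C@H]1N=NC[C@@H]1N(C)C` is a five-membered ring in which the ester group and the dimethylamino group stand on neighbouring carbons, and in which the two nitrogens remain joined by a double bond.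

The drawn structures leave several matters open. How long are the two forming bonds at the reactant end of the path, and what is the energy there? Where on the path does the transition state lie? How high is the barrier? Do the two new bonds form together, or one after the other?

Two conventions are needed to follow the path. On energies: unless something else is named, an energy here is an electronic energy at B3LYP-D3(BJ)/def2-SVP in the gas phase, and a barrier is counted from the complex of the two partners. On bonding: by bond order is meant the Wiberg bond order in the IAO basis.

The place to begin is the reactant end of the stretch, and the things to look at there are the two contacts across the open ring, carbon to carbon and nitrogen to carbon. In the calculation, 4% into the stretch of the path in which the bonds change, the electronic energy at B3LYP-D3(BJ)/def2-SVP in the gas phase stands at 12.0 kcal/mol above the complex of the two partners; C9-C2 is 2.83 Å long (bond order 0.04), N1-C3 is 2.45 Å long (0.09).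

The next thing to look at is the top of the energy profile, with attention again on the same two contacts and on the bond order that each has acquired. At that point, 44% into that stretch the energy stands at 23.1 kcal/mol; C9-C2 is 2.44 Å long (bond order 0.26), N1-C3 is 1.94 Å long (0.53). As to the position of the saddle point, the transition state lies at 44% of the stretch of the path in which the bonds change.

The height of the profile can then be stated as a barrier. The optimised structures yield a barrier in electronic energy above the complex of the two partners at B3LYP-D3(BJ)/def2-SVP in the gas phase that comes to 23.1 kcal/mol. A single-point evaluation on the same geometries returns a barrier in electronic energy above the complex of the two partners at ωB97M-V/def2-TZVP//B3LYP-D3(BJ)/def2-SVP in the gas phase that comes to 26.5 kcal/mol.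

What remains is the question of sequence for the two new bonds, and here the computed bond orders settle the matter: along the path N1-C3 changes before C9-C2.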